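`C[N-:4][N+:7]#[C:1]C(F)(F)F.c1coc([C:6](C2CC2)=[O:9])n1`

Let us start with what sits where. In the left-hand molecule, N7 stands between N4 and C1. N4 carries a methyl group and the formal negative charge, N7 carries the formal positive charge, and C1 carries a trifluoromethyl group. In the other molecule, the carbonyl carbon C6 carries a cyclopropyl ring and an oxazole ring, joined through the ring carbon between that ring's oxygen and nitrogen. O9 is the carbonyl oxygen.

We write the whole step on the board: `C[N-:4][N+:7]#[C:1]C(F)(F)F.c1coc([C:6](C2CC2)=[O:9])n1>>C[N:4]1[N:7]=[C:1](C(F)(F)F)[O:9][C@:6]1(c1ncco1)C1CC1`.

As drawn, from left to right, this step is a 1,3-dipolar cycloaddition of a nitrile imine to a carbonyl group.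

Reading across the arrow, two bonds form: C1-O9 and N4-C6. O9-C6 drops to a single bond. C1-N7 is drawn triple on the left and double on the right. At the saddle point the reacting atoms N4, N7, C1, O9 and C6 form a ring of five atoms.

Now we want a height for that saddle point, and the questions start there. What exactly do we mean by the barrier? Counted from where, and in which kind of energy? If we hold the structures still and change only the method that prices them, how far does the number move?

We need a convention on the board: unless something else is named, barriers are counted from the separated molecules and given in electronic energy, in the gas phase, at ωB97M-V/def2-TZVP//B3LYP-D3(BJ)/def2-SVP. On that footing, the calculation gives a barrier of 8.6 kcal/mol at ωB97M-V/def2-TZVP//B3LYP-D3(BJ)/def2-SVP in the gas phase, in electronic energy, above the separated molecules.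

Next we leave the structures alone and change the method. Here are the values side by side: one set of structures, the saddle point and the minima on both sides as optimised at B3LYP-D3(BJ)/def2-SVP, gives a barrier in electronic energy above the separated molecules in the gas phase of 3.8 kcal/mol at B3LYP-D3(BJ)/def2-SVP, 3.8 kcal/mol at PBE0-D3(BJ)/def2-SVP, 9.5 kcal/mol at ωB97X-D/6-311+G(d,p), 6.5 kcal/mol at ωB97X-D/def2-SVP and 8.6 kcal/mol at ωB97M-V/def2-TZVP.

Now we take the method that produced the geometries as our reference and go through the entries one at a time. Set against B3LYP-D3(BJ)/def2-SVP, PBE0-D3(BJ)/def2-SVP//B3LYP-D3(BJ)/def2-SVP moves the barrier, counted from the separated molecules, by 0.0 kcal/mol: the two values count as about the same; both barriers are in electronic energy in the gas phase. We move to the next entry. Set against B3LYP-D3(BJ)/def2-SVP, ωB97X-D/def2-SVP//B3LYP-D3(BJ)/def2-SVP raises the barrier, counted from the separated molecules, by 2.7 kcal/mol; both barriers are in electronic energy in the gas phase. One entry remains. Set against B3LYP-D3(BJ)/def2-SVP, ωB97X-D/6-311+G(d,p)//B3LYP-D3(BJ)/def2-SVP raises the barrier, counted from the separated molecules, by 5.7 kcal/mol; both barriers are in electronic energy in the gas phase.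

Where does the step lead? On the right of the arrow stands the closed ring, with the methyl group on N4, the trifluoromethyl group on C1, and both the oxazole and cyclopropyl rings on C6.

The step ends with a reaction energy of -46.5 kcal/mol at ωB97M-V/def2-TZVP//B3LYP-D3(BJ)/def2-SVP in the gas phase, in electronic energy, between the minima at the two ends of the path.

It also carries a reaction energy of -36.4 kcal/mol at B3LYP-D3(BJ)/def2-SVP in the gas phase, in electronic energy, between the minima at the two ends of the path.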